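`C[CH:9](C)[N+:3](N[O-:2])=[O:6]`

Making C9-O2 and breaking C9-N3 is the task in `C[CH:9](C)[N+:3](N[O-:2])=[O:6]>>C[CH:9](C)[O:2]N[N:3]=[O:6]`: how high is the barrier of this step, and what margin belongs to a further step of its class? The steps classed with this one are steps that start from one molecule, taken from a public data set and computed anew; they share one pattern of bonds with it: a carbon-oxygen bond forms and a carbon-nitrogen bond breaks. The class takes in which changing bonds share an atom and leaves out all else in a structure; in size the members go up to 10 non-hydrogen atoms.

The reactant `C[CH:9](C)[N+:3](=[O:6])N[O-:2]` is a single open-chain molecule, and its backbone runs from C9 through N3 and a middle nitrogen to O2. C9 is the central carbon of an isopropyl group: it bears two methyl groups and one hydrogen, and its remaining bond goes to N3. N3 carries a formal positive charge; beside C9 it holds O6 through a double bond and the middle nitrogen through a single bond. The middle nitrogen bears one hydrogen and links N3 to O2. O2 is a terminal oxygen with one single bond and a formal negative charge. C9 and O2 share no bond in the reactant, and the way from one to the other leads through N3 and the middle nitrogen. Reactant and product are isomers, the same atoms joined in a different order. In the product `C[CH:9](C)[O:2]N[N:3]=[O:6]`, C9-O2 is the new bond: O2 now bears the isopropyl group and the middle nitrogen and has no charge, while N3, with C9 gone, bears O6 and the middle nitrogen and has no charge either.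

One level throughout, B3LYP-D3(BJ)/def2-SVP, geometries and harmonic frequencies included; 298.15 K, an ideal gas at 1 atm; in this class one molecule passes through the saddle point; each barrier is taken from the minimum at the reactant end of the path. Three terms lead from the electronic barrier to the free energy of activation: zero-point energy, thermal enthalpy, and minus the temperature times the entropy, each as a change. This step has an electronic barrier of 48.8 kcal/mol; in free energy it stands at 44.2 kcal/mol: a correction of -4.6 kcal/mol. A lone molecule gives up neither its translation nor much of its rotation on the way up, so the entropy term stays small: -2.0 kcal/mol. The class is counted over 137 steps: their median correction is -2.3 kcal/mol, and four in five of them fall between -3.4 kcal/mol and -0.6 kcal/mol; the step told here lies under that range. With 2.3 kcal/mol taken off, the electronic barrier met the barrier in free energy within 1.7 kcal/mol in at least four of five counted steps; the same serves for a further step of the class. Tried on this step: 48.8 kcal/mol with 2.3 kcal/mol taken off comes to 46.5 kcal/mol; the calculation gives 44.2 kcal/mol: 2.3 kcal/mol off, outside the margin.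

How often such an estimate holds was counted on some computed cases of the class; for further cases it may hold less often.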